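`Br[C:4]#[N+:8][O-:5].CC[C:3](C(F)F)=[O:1]`

I start with what stays put. The ketone `CC[C:3](=[O:1])C(F)F` is the same in both reactions, and its carbonyl atoms C3 and O1 are the pair that reacts. The other partner is always a chain of three atoms, C4, N8 and O5. I write out the bromo reaction: `Br[C:4]#[N+:8][O-:5].CC[C:3](C(F)F)=[O:1]>>CC[C@:3]1(C(F)F)[O:5][N:8]=[C:4](Br)[O:1]1`. I read two new bonds from it. C4-O1 forms. O5-C3 forms. O1-C3 drops to a single bond, and C4-N8 drops from a triple to a double bond. C3, O5, N8, C4 and O1 make a ring of five atoms in the product.

Now the one change. I compare `[CH:4]#[N+:8][O-:5]` with `[O-:5][N+:8]#[C:4]Br`. C4 carries a hydrogen in the hydrogen member and a bromine in the bromo member. The varied group sits directly on an atom that gains a bond.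

That leaves me three questions. What happens to the barrier? Do the two new bonds stand differently against each other? Where does the step end?

I fix my convention now: energies are given in electronic energy at ωB97M-V/def2-TZVP//B3LYP-D3(BJ)/def2-SVP in the gas phase and a barrier is counted from the separated molecules, unless something else is named. The barrier comes next. From the hydrogen member to the bromo member the barrier in electronic energy above the separated molecules at ωB97M-V/def2-TZVP//B3LYP-D3(BJ)/def2-SVP in the gas phase goes down by 4.2 kcal/mol, from 13.5 kcal/mol to 9.3 kcal/mol.

I turn to the two transition states and take them one at a time. For bonds and charges, the bond orders are of Wiberg's kind, in the IAO basis and the charges are IAO charges, at B3LYP-D3(BJ)/def2-SVP. Where on the path do they stand? The transition state is early in both members.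

The bond at the changed atom is C4-O1. Its partner is O5-C3. How do these two stand with a hydrogen on C4? C4-O1 and O5-C3 are about equally far along at the transition state of the hydrogen member. And with a bromine there? At the transition state of the bromo member, O5-C3 and C4-O1 are about equally far along.

Next I set the two members side by side, atom by atom. What do the charges and the progress of the bonds show? The two members are about the same in the mean share of their change in bond order that the two forming bonds have made, the charge on C4, the charge on O5, the charge on O1, the charge on C3 and the synchronicity, all at the transition state.

I move on to the end of the step. The products are `CC[C@@:3]1(C(F)F)[O:1][CH:4]=[N:8][O:5]1` and `CC[C@:3]1(C(F)F)[O:5][N:8]=[C:4](Br)[O:1]1`. Each holds the new ring, with C4 still carrying its group. How do the two reaction energies compare? The reaction energy in electronic energy between the separate, relaxed molecules of the two sides at ωB97M-V/def2-TZVP//B3LYP-D3(BJ)/def2-SVP in the gas phase for the hydrogen member, -40.4 kcal/mol, is higher than that for the bromo member, -46.1 kcal/mol.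

One look back remains. I take the barrier once more, now from the method that gave the geometries. The barrier in electronic energy above the separated molecules at B3LYP-D3(BJ)/def2-SVP in the gas phase for the bromo member, 7.2 kcal/mol, is lower than that for the hydrogen member, 11.3 kcal/mol.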